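Question: for the addition of `CC(=O)[N-:8][N+:9](C)=[CH2:7]` to `C[Se][CH:5]=[CH2:2]`, how high is the barrier, and what do different levels of theory make of one and the same saddle point?

Two new bonds have to be made: C7-C2 forms between the methylene carbon of the first molecule and the terminal methylene carbon of the vinyl group, and N8-C5 forms between the acylated nitrogen and the carbon that carries the methylselanyl group. As drawn, C7-N9 drops to a single bond, and C2-C5 drops to a single bond as well. The formal charges on N8 and N9 are gone in the product `C[Se][C@@H:5]1[N:8](C(C)=O)[N:9](C)[CH2:7][CH2:2]1`, whose ring has five members: C5, N8, N9, C7 and C2. The whole change is written `CC(=O)[N-:8][N+:9](C)=[CH2:7].C[Se][CH:5]=[CH2:2]>>C[Se][C@@H:5]1[N:8](C(C)=O)[N:9](C)[CH2:7][CH2:2]1`. The transition state located for it has the exo shape.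

The saddle point and the minima on both sides were optimised at B3LYP-D3(BJ)/def2-SVP; every other level named below is a single point on those structures. What remains open is this: how high is the climb from the two separate molecules, how does the product lie against them, and what does each further level say of both? One convention comes before any energy: barriers are counted from the separated molecules; unless something else is named they are given in electronic energy, in the gas phase, at B3LYP-D3(BJ)/def2-SVP.

At the level of the geometry itself the climb comes out as a barrier in electronic energy above the separated molecules at B3LYP-D3(BJ)/def2-SVP in the gas phase that comes to 6.4 kcal/mol. The ring closure comes with a reaction energy in electronic energy between the separate, relaxed molecules of the two sides at B3LYP-D3(BJ)/def2-SVP in the gas phase that comes to -49.5 kcal/mol.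

Next the related level in the list of names. A single point yields a barrier in electronic energy above the separated molecules at B3LYP/6-31G(d)//B3LYP-D3(BJ)/def2-SVP in the gas phase that comes to 15.3 kcal/mol. Against the starting level, going from B3LYP-D3(BJ)/def2-SVP to B3LYP/6-31G(d)//B3LYP-D3(BJ)/def2-SVP, in electronic energy in the gas phase, raises the barrier, counted from the separated molecules, by 8.9 kcal/mol. For the product side the same calculation has a reaction energy in electronic energy between the separate, relaxed molecules of the two sides at B3LYP/6-31G(d)//B3LYP-D3(BJ)/def2-SVP in the gas phase that comes to -40.9 kcal/mol.

Then another name with that same basis set. Here one finds a barrier in electronic energy above the separated molecules at M06-2X/6-31G(d)//B3LYP-D3(BJ)/def2-SVP in the gas phase that comes to 10.3 kcal/mol, and going from B3LYP-D3(BJ)/def2-SVP to M06-2X/6-31G(d)//B3LYP-D3(BJ)/def2-SVP, in electronic energy in the gas phase, raises the barrier, counted from the separated molecules, by 3.9 kcal/mol. The product side stands at a reaction energy in electronic energy between the separate, relaxed molecules of the two sides at M06-2X/6-31G(d)//B3LYP-D3(BJ)/def2-SVP in the gas phase that comes to -55.4 kcal/mol.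

Two levels with the remaining basis set are left. One of them returns a barrier in electronic energy above the separated molecules at ωB97X-D/def2-TZVP//B3LYP-D3(BJ)/def2-SVP in the gas phase that comes to 13.0 kcal/mol, beside a reaction energy in electronic energy between the separate, relaxed molecules of the two sides at ωB97X-D/def2-TZVP//B3LYP-D3(BJ)/def2-SVP in the gas phase that comes to -49.0 kcal/mol. For this level, going from B3LYP-D3(BJ)/def2-SVP to ωB97X-D/def2-TZVP//B3LYP-D3(BJ)/def2-SVP, in electronic energy in the gas phase, raises the barrier, counted from the separated molecules, by 6.6 kcal/mol. The other has a barrier in electronic energy above the separated molecules at ωB97M-V/def2-TZVP//B3LYP-D3(BJ)/def2-SVP in the gas phase that comes to 12.9 kcal/mol, beside a reaction energy in electronic energy between the separate, relaxed molecules of the two sides at ωB97M-V/def2-TZVP//B3LYP-D3(BJ)/def2-SVP in the gas phase that comes to -50.3 kcal/mol. As to its shift, going from B3LYP-D3(BJ)/def2-SVP to ωB97M-V/def2-TZVP//B3LYP-D3(BJ)/def2-SVP, in electronic energy in the gas phase, raises the barrier, counted from the separated molecules, by 6.6 kcal/mol.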